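`C=[C:2](/[N:6]=[CH:8]\C)[N:4](C)O`

Student: What does a hydroxy group on N4 do to the barrier of this ring closure, compared with a plain hydrogen there?

Tutor: Start with what is drawn. The hydroxy member is `C=[C:2](/[N:6]=[CH:8]\C)[N:4](C)O`, the hydrogen member `C=[C:2](/[N:6]=[CH:8]\C)[NH:4]C`. In both, N4 sits on C2, C2 carries an exocyclic methylene group and N6, and N6 is doubly bonded to C8, which bears a methyl group. N4 has a methyl group in both members; its remaining substituent is the one thing that varies. The new bond is N4-C8, which forms and closes a ring of four atoms in the drawn product, `[CH2-][C:2]1=[N:6][C@@H:8](C)[N@+:4]1(C)O` for the hydroxy member. There N4 has four substituents and a formal positive charge, and the methylene carbon a formal negative one. The varied group therefore stands directly on an atom that gains a bond.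

From the structures alone, the forecaster reasoned that the nucleophilic power of N4 would decide the matter. It reasoned that the neighbouring oxygen should pull the lone pair of N4 down, and that a positive charge growing beside an electronegative atom should be destabilised. The forecaster also thought that the hydroxy group would stabilise the open form by a contact toward N6. A methyl and a hydroxy group on a ring nitrogen were expected to pack worse than a methyl and a hydrogen. The forecaster therefore expected the hydrogen member to have the lower barrier, with a gap of a few units between the two.

A word on conventions: what follows is electronic energy at ωB97M-V/def2-TZVP on geometries from B3LYP-D3(BJ)/def2-SVP in the gas phase wherever nothing else is named, with each barrier counted from the minimum at the reactant end of the path. On which member comes out below: the blind forecast that the hydrogen member would have the lower barrier does not hold: the barrier in electronic energy above the minimum at the reactant end of the path at ωB97M-V/def2-TZVP//B3LYP-D3(BJ)/def2-SVP in the gas phase for the hydrogen member, 51.3 kcal/mol, is higher than that for the hydroxy member, 44.3 kcal/mol. As for the size of the difference, the blind forecast of 3.0 kcal/mol for the gap by which the hydrogen member would lie below the other, both barriers taken in electronic energy above the minimum at the reactant end of the path at ωB97M-V/def2-TZVP//B3LYP-D3(BJ)/def2-SVP in the gas phase, came out 10.0 kcal/mol too large. Going from one member to the other, the barrier in electronic energy above the minimum at the reactant end of the path at ωB97M-V/def2-TZVP//B3LYP-D3(BJ)/def2-SVP in the gas phase of the hydroxy member lies 7.0 kcal/mol below that of the hydrogen member.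

Now the saddle points. The bond to ask about is N4-C8, with the varied group on one of its ends, and the optimised structures answer that N4-C8 at the transition state of the hydrogen member, 1.87 Å, and that bond at the transition state of the hydroxy member, 1.89 Å, are about the same. On position along the path, the transition state is late in both members. Where does each step end? The reaction energy in electronic energy between the minima at the two ends of the path at ωB97M-V/def2-TZVP//B3LYP-D3(BJ)/def2-SVP in the gas phase for the hydroxy member, 31.7 kcal/mol, is lower than that for the hydrogen member, 42.8 kcal/mol. At the level of the geometries themselves, the hydroxy member has a 44.8 kcal/mol barrier in electronic energy above the minimum at the reactant end of the path at B3LYP-D3(BJ)/def2-SVP in the gas phase for the hydroxy member. The hydrogen member has a 52.6 kcal/mol barrier in electronic energy above the minimum at the reactant end of the path at B3LYP-D3(BJ)/def2-SVP in the gas phase for the hydrogen member.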